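A: Begin with the groups that flank the moving bond of this molecule: `N1CCN=C1C[NH:4][c:3]1ccc[cH:10][c:8]1-[c:7]1[n:9]([CH2:6]C)cc[cH:5]1`

B: Of the four atoms beside the axis, C5 bears a hydrogen, N9 bears a methylene carbon, C10 bears a hydrogen and C3 bears a nitrogen substituent.

A: And what moves?

B: C7-C8 turns, the single bond from a five-membered aromatic ring to a benzene ring. The ethyl group on N9 and the amino group on C3 travel with their rings, and that amino nitrogen leads through a methylene to a second five-membered ring, an imidazoline. No bond forms or breaks: this is the passage of two joined aromatic rings through one plane.

A: Which flat form did the run pass through?

B: In the flat form N9 lines up with C10, and C5 with C3. A second flat form, N9 beside C3, was left out.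

A: What supplied the figures?

B: OrbMol v2 (a neural network potential) provided energies and geometries.

A: The forecaster saw only the drawing and the motion, and judged that the ethyl and amino groups would together hold the rings well out of plane, further than in a simple phenylpyrrole with an alkylated nitrogen. It reasoned that twisting would lose little conjugation, leaving crowding to decide the twist, and that H4 might lean toward the electron-rich pyrrole face and slightly stabilise the start. In the flat form it pictured the ethyl methylene, with H6, pressing against H10, while H5 on C5 pressed against the amino nitrogen. It counted this the easier passage, since the bulky groups pointed at hydrogens rather than at each other. It also thought that the wide external angles of the five-membered ring, a rotating ethyl group, a twisting amino group, splaying bond angles and regained conjugation would all soften the cost. It settled on a moderate barrier that included the loss of any weak contact from the amine hydrogen, and it let the imidazoline side chain merely swing away.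

B: Now the calculation. At the transition state the twist about C7-C8 comes to 6°; it is about 70° before the turn and about 70° after the turn. The torsion N9-C7-C8-C3 is 174° at the transition state.

A: And the forecast of the twist?

B: The guess for the twist at the start, 62°, lay about 8° too narrow.

A: Which hydrogens meet as the rings pass?

B: H6 sits on the ethyl methylene and H10 on C10. At the transition state, where N9 meets C10, H6···H10 is down to 1.77 Å. H5 sits on C5 and H4 on the amino nitrogen. On the edge where C5 faces C3, the closest contact at the saddle point is H5···H4 at 1.78 Å.

A: Does the turning bond respond?

B: C7-C8 runs from 1.48 Å before the turn to 1.49 Å in the transition state and to 1.48 Å after the turn.

A: And the angle toward the carbon that carries the amino group?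

B: The angle C7-C8-C3 runs from 120° through 123° at the saddle to 120°.

A: What does the passage cost?

B: Numbers mean gas-phase electronic energy, counted from the first minimum. The turn takes a climb of 13.3 kcal/mol to the saddle point. The path was followed from a single starting conformer.

A: And the forecast of the cost?

B: On the barrier the forecaster said 9.0 kcal/mol, which is 4.3 kcal/mol too low.

A: What reference stands behind these figures?

B: The potential approximates ωB97M-V in def2-TZVPD.

A: How do the two ends of the turn compare?

B: End minus start comes to 0.2 kcal/mol, and the two count as level.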